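On the pyrone `O=c1o[cH:6][cH:4][cH:9][c:1]1Cl`, chlorine sits on C1, next to the ring carbonyl carbon, while C6 carries a hydrogen and is bonded to the ring oxygen. The alkyne `C1CC1[C:2]#[CH:8]` has a cyclopropyl ring on C2 and a hydrogen on C8. The product is `O=C1O[C@H:6]2[CH:4]=[CH:9][C@:1]1(Cl)[CH:8]=[C:2]2C1CC1`.

The step drawn here, read from left to right, is a Diels-Alder reaction of a 2-pyrone with an alkyne.

The pyrone is a six-membered ring with one oxygen in it. On the product side, two bonds are new: C1-C8 and C6-C2. No bond breaks as drawn. C8-C2, a triple bond in the alkyne, is a double bond in the product. Within the former pyrone ring, C1-C9 and C4-C6 drop to single bonds, and C9-C4 rises to a double bond. C1 now carries chlorine, the carbonyl carbon, C9 and C8, and it has no hydrogen. C6 carries its hydrogen, the ring oxygen, C4 and C2. The cyclopropyl ring stands on C2, which is now bonded to C6. C1 and C6 are linked by three bridges: the carbonyl carbon with the ring oxygen, C9 with C4, and C8 with C2.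

A reaction energy is the difference between the separate, relaxed molecules of the two sides; the geometries come from B3LYP-D3(BJ)/def2-SVP and stay the same at both levels; the energies are electronic, in the gas phase. This step's reaction energy reads -26.8 kcal/mol at B3LYP/def2-SVP and -35.7 kcal/mol at B3LYP-D3(BJ)/def2-SVP: a shift of -8.9 kcal/mol. Among the 389 steps counted for this class, shifts run from -10.6 kcal/mol to -7.8 kcal/mol in eight cases of ten, with a median of -9.0 kcal/mol; this step is among those counted and lies inside that span. With a further step of this class in hand, the class's rule gives that step's reaction energy at B3LYP-D3(BJ)/def2-SVP as the one at B3LYP/def2-SVP less 9.0 kcal/mol, with a margin of 1.6 kcal/mol, that span's farthest reach from its median; what the margin covers is the shift's spread among the counted steps, not the error of either level. Worked on this step, -26.8 kcal/mol less 9.0 kcal/mol makes -35.8 kcal/mol, where B3LYP-D3(BJ)/def2-SVP gives -35.7 kcal/mol; the two values lie 0.1 kcal/mol apart, inside the margin.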